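I start with the bonds to make and break in `COc1cccc([C:9]2=[C:1](C)[CH2:3]S[CH2:4]2)c1>>COc1cccc(-[c:9]2[c:1](C)[cH:3]s[cH:4]2)c1.[H][H]`: H3-H4 forms, H3-C3 breaks, C4-H4 breaks. That is one bond made and two lost. I read the ring next. It has five atoms: C9, C1, C3, the sulfur and C4. C3 and C4 are the two carbons bonded to sulfur. Each starts with two hydrogens and ends with one. H3 comes from C3, H4 comes from C4, and the pair leaves as one molecule. The methyl group stays on C1. The methoxyphenyl group stays on C9. The ring keeps its five atoms. In the product ring, C3-C1 and C9-C4 gain double-bond character, and C1-C9 drops from a double bond to an aromatic one.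

The step drawn here, read from left to right, is a loss of dihydrogen from a five-membered ring (a 1,4-elimination across the ring).

Now I fix the geometry. The saddle point and the minima on both sides were optimised at B3LYP-D3(BJ)/def2-SVP. Every other level is a single point on those structures. I have three open questions. How high does the saddle point stand above the reactant? How far does that number differ from level to level? What energy lies between the two sides of the step?

Unless something else is named, barriers are counted from the reactant at its lowest located minimum and given in electronic energy, in the gas phase, at B3LYP-D3(BJ)/def2-SVP.

I take the shifts before the barriers. I step away from the geometry's own level to the one with the oldest-style name on the list of B3LYP levels. Set against B3LYP-D3(BJ)/def2-SVP, B3LYP/6-31G(d)//B3LYP-D3(BJ)/def2-SVP raises the barrier, counted from the reactant at its lowest located minimum, by 6.4 kcal/mol; both barriers are in electronic energy in the gas phase. Now I isolate the dispersion term: at B3LYP-D3(BJ)/def2-SVP, in electronic energy, the D3(BJ) dispersion term lowers the barrier, counted from the reactant at its lowest located minimum, by 2.2 kcal/mol. Next I keep the dispersion term and change the basis set: set against B3LYP-D3(BJ)/def2-SVP, B3LYP-D3(BJ)/def2-TZVP//B3LYP-D3(BJ)/def2-SVP moves the barrier, counted from the reactant at its lowest located minimum, by 0.1 kcal/mol: the two values count as about the same; both barriers are in electronic energy in the gas phase. Then I change the functional and return to the basis set of the geometry's level: set against B3LYP-D3(BJ)/def2-SVP, ωB97X-D/def2-SVP//B3LYP-D3(BJ)/def2-SVP raises the barrier, counted from the reactant at its lowest located minimum, by 5.5 kcal/mol; both barriers are in electronic energy in the gas phase. One shift remains: set against B3LYP-D3(BJ)/def2-SVP, ωB97X-D/def2-TZVP//B3LYP-D3(BJ)/def2-SVP raises the barrier, counted from the reactant at its lowest located minimum, by 5.0 kcal/mol; both barriers are in electronic energy in the gas phase.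

With the shifts written down, I turn to the barriers themselves, in the same order. How high is the saddle point at each level? Level after level on the same structures (the saddle point and the minima on both sides, from B3LYP-D3(BJ)/def2-SVP), the barrier in electronic energy above the reactant at its lowest located minimum in the gas phase reads 59.6 kcal/mol at B3LYP-D3(BJ)/def2-SVP, 66.0 kcal/mol at B3LYP/6-31G(d), 61.8 kcal/mol at B3LYP/def2-SVP, 59.7 kcal/mol at B3LYP-D3(BJ)/def2-TZVP, 65.1 kcal/mol at ωB97X-D/def2-SVP and 64.6 kcal/mol at ωB97X-D/def2-TZVP.

Now the other end of the path, with the ring product and dihydrogen apart. I start from a reaction energy that comes to 16.3 kcal/mol in electronic energy between the separate, relaxed molecules of the two sides at B3LYP-D3(BJ)/def2-SVP in the gas phase. Next comes a reaction energy that comes to 17.2 kcal/mol in electronic energy between the separate, relaxed molecules of the two sides at B3LYP/6-31G(d)//B3LYP-D3(BJ)/def2-SVP in the gas phase. Then I write down a reaction energy that comes to 14.8 kcal/mol in electronic energy between the separate, relaxed molecules of the two sides at B3LYP/def2-SVP//B3LYP-D3(BJ)/def2-SVP in the gas phase. After that comes a reaction energy that comes to 13.6 kcal/mol in electronic energy between the separate, relaxed molecules of the two sides at B3LYP-D3(BJ)/def2-TZVP//B3LYP-D3(BJ)/def2-SVP in the gas phase. I add a reaction energy that comes to 19.8 kcal/mol in electronic energy between the separate, relaxed molecules of the two sides at ωB97X-D/def2-SVP//B3LYP-D3(BJ)/def2-SVP in the gas phase. The series closes with a reaction energy that comes to 17.2 kcal/mol in electronic energy between the separate, relaxed molecules of the two sides at ωB97X-D/def2-TZVP//B3LYP-D3(BJ)/def2-SVP in the gas phase.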